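`N[C:9]1=[CH:4]O[C:2](=O)[NH:5]C1`

C2-C4 and N5-C9 are the bonds to make and N5-C2 is the bond to break in `N[C:9]1=[CH:4]O[C:2](=O)[NH:5]C1>>N[C@@:9]1([C@H:4]2O[C:2]2=O)C[NH:5]1`. This step is classed by the bonds that change in it: a carbon-carbon bond forms, a carbon-nitrogen bond forms, a carbon-nitrogen bond breaks and a carbon-carbon double bond becomes a single bond; the other members are steps that start from one molecule, taken from two public data sets and computed anew, that share this pattern. For the class it counts which bonds change and which of them share an atom, nothing else in the molecule; no member has more than 10 non-hydrogen atoms.

What is the reactant? It is a single six-membered ring of C9, C4, a ring oxygen, C2, N5 and a methylene carbon, with the double bond between C9 and C4.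

What sits at the reacting atoms? C9 carries an amino group and the methylene carbon. C4 carries one hydrogen and the ring oxygen. C2 is a carbonyl carbon bonded to that ring oxygen and to N5, and these atoms make up a cyclic carbamate. N5 carries one hydrogen and the methylene carbon.

What takes the place of the six-membered ring? C2-C4 closes a three-membered lactone ring of C2, C4 and the ring oxygen. N5-C9 closes a three-membered aziridine ring of N5, C9 and the methylene carbon. C9-C4 drops to a single bond, the one link between the two new rings. C9 now bears four single bonds, and C2 bears both oxygens and C4.

How are the reacting atoms joined at the saddle point? C2, C4, C9 and N5 form a ring of four atoms.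

Electronic energies in the gas phase, barriers from the minimum at the reactant end of the path; both levels on geometries from B3LYP-D3(BJ)/def2-SVP.

Between B3LYP/def2-SVP and B3LYP-D3(BJ)/def2-SVP this step's barrier moves by -0.1 kcal/mol: from 91.6 kcal/mol to 91.5 kcal/mol. Over 182 steps of the class, computed alike, that change has a median of -0.7 kcal/mol; its middle eight tenths run from -1.8 kcal/mol to +0.2 kcal/mol: this step lies inside that span. A median move of -0.7 kcal/mol is less than the scatter around it: the allowance counts for more than the median; for a next step of this class computed alike, add the class's median to its barrier at B3LYP/def2-SVP and allow 1.1 kcal/mol either way for the barrier at B3LYP-D3(BJ)/def2-SVP: the sum lay that near in eight of ten or more of the steps counted. If nothing is added, this step's barrier at B3LYP/def2-SVP is 0.1 kcal/mol off the one at B3LYP-D3(BJ)/def2-SVP; the sum with the median, 90.9 kcal/mol, is 0.6 kcal/mol off, within the allowance; for this one step adding the median widens the miss. This step is one of the 182 steps counted.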